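Take the step `[CuH:4]<-1(<-[CH2:1]=[CH:3]1Cn1c(=O)/c([nH]c(/c1=C/c1ccc(cc1)OC)=O)=C/CC)(<-[P](C)(C)C)<-[P](C)(C)C>>[Cu:4]([CH2:1][CH2:3]Cn1c(/c(=C/CC)[nH]c(=O)/c1=C/c1ccc(cc1)OC)=O)(<-[P](C)(C)C)<-[P](C)(C)C`: as the drawing has it, C3-H4 forms while Cu4-H4 and Cu4-C3 break. The step is the shift of a hydride from copper to the inner carbon of a bound alkene. At the start Cu4 bears two trimethylphosphine ligands, alongside H4 and the alkene C1-C3, which Cu4 holds side-on. C3 carries a methylene group attached to a nitrogen of a six-membered ring; that ring also contains carbonyl groups and bears a propylidene group and a methoxybenzylidene group. In the end structure, Cu4 is bonded to C1 and keeps its phosphines, while C3 bears the former H4. This is a single step of the cycle, from a complex taken as already formed. The drawing leaves some matters open. Which carbon of the alkene receives H4? The direction of addition was fixed by the drawing and not found by the calculation, and the direction with Cu4 on C3 is not told here. Does another part of the ring system compete for the hydride? No other reactive group of the molecule was examined. Which spin state applies? All three points were calculated as singlets. The energies and coordinates stem from OrbMol v2 (a neural network potential); the potential was trained to reproduce ωB97M-V/def2-TZVPD, and a small network, taught at that level on copper hydride insertions that leave copper on the inner carbon and on like steps at other metals, but on none that leave copper on the end carbon, corrected both geometries and energies. The account now follows the shape of the complex. Does H4 stay on Cu4 as it travels towards C3? Cu4-H4 goes from 1.59 Å at the start to 1.63 Å at the saddle point, and C3-H4 is 1.68 Å at the saddle. Does C3 let go of Cu4 along the way? Cu4-C3 runs from 2.18 Å at the start to 2.12 Å at the transition state. What happens within the alkene? C3-C1 moves from 1.36 Å at the start to 1.41 Å in the transition state. What can be said of the geometry after the saddle point? No bond lengths are given for the end, as too few were checked. How does the energy run along the step? The zero is the first minimum, in gas-phase electronic energy. The hydride shift requires a climb of 7.8 kcal/mol to the saddle point. The barrier comes from a single starting conformer. The step ends 19.1 kcal/mol below its start. The profile gives 26.9 kcal/mol for the reverse step. Electronic energies hold no zero-point energy, while a hydrogen moves in this step.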